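Two groups mark the diene `C/[CH:9]=[CH:7]/[CH:8]=[CH:5]/Cl`: chlorine sits on C5 at one terminus and a methyl group sits on C9 at the other, with C7 and C8 between them. In the aldehyde `Clc1ccc(C[CH:3]=[O:4])cc1`, the carbonyl carbon C3 carries one hydrogen and a methylene group bound to a para-chlorophenyl ring, and O4 is the carbonyl oxygen. The two ends of the diene and the carbonyl group can join to give a six-membered ring containing one oxygen, and the first fork lies in which end takes which carbonyl atom. Path 2 runs `C/[CH:9]=[CH:7]/[CH:8]=[CH:5]/Cl.Clc1ccc(C[CH:3]=[O:4])cc1>>C[C@@H:9]1[CH:7]=[CH:8][C@H:5](Cl)[O:4][C@H:3]1Cc1ccc(Cl)cc1`. There, C9-C3 and C5-O4 form, placing the chlorine-bearing carbon next to the ring oxygen and the methyl-bearing carbon next to C3. Path 1 forms the same two bonds. Path 3 runs `C/[CH:9]=[CH:7]/[CH:8]=[CH:5]/Cl.Clc1ccc(C[CH:3]=[O:4])cc1>>C[C@H:9]1[CH:7]=[CH:8][C@@H:5](Cl)[C@@H:3](Cc2ccc(Cl)cc2)[O:4]1`. Paths 3 and 4 form C5-C3 and C9-O4, placing the methyl-bearing carbon next to the ring oxygen and the chlorine-bearing carbon next to C3. In all four paths, C3-O4 drops to a single bond, C7-C8 rises to a double bond, and C9-C7 and C8-C5 drop to single bonds. The second fork goes by name: the transition states of paths 1 and 3 are endo, and those of paths 2 and 4 are exo.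

From these structures, the forecaster reasoned that the aldehyde would be the electron-poor partner. The forecaster expected that the chlorine lone pairs would push electron density through the diene to C9, and that C9 would attack C3. The forecaster argued that a positive charge on C5 would be stabilised by the adjacent chlorine, while a charge on C9 would have only the methyl group for support. Paths 1 and 2 were therefore expected to lie below paths 3 and 4. Within each pair, the forecaster expected that an attractive contact between the aromatic ring and the diene would favour endo. The forecaster expected that path 1 would have the smallest barrier, followed by path 2, then path 3, with path 4 the largest.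

Unless something else is named, barriers are counted from the separated molecules and given in electronic energy, in the gas phase, at ωB97M-V/def2-TZVP//B3LYP-D3(BJ)/def2-SVP. As to the ordering of the four paths, the blind forecast that the barriers would rise in the order path 1, path 2, path 3 and path 4 does not hold: in rising order of the barrier in electronic energy above the separated molecules at ωB97M-V/def2-TZVP//B3LYP-D3(BJ)/def2-SVP in the gas phase: path 3, 19.2 kcal/mol, and path 4, 19.9 kcal/mol, about the same; path 1, 22.1 kcal/mol; path 2, 23.7 kcal/mol.

For the two paths that form C5-C3, the barrier in electronic energy above the separated molecules at ωB97M-V/def2-TZVP//B3LYP-D3(BJ)/def2-SVP in the gas phase of path 3 and that of path 4 lie 0.7 kcal/mol apart, which counts as about the same. Path 3 and path 4 lie too close to name a winner. Set beside path 1, the barrier in electronic energy above the separated molecules at ωB97M-V/def2-TZVP//B3LYP-D3(BJ)/def2-SVP in the gas phase of path 3 lies 2.9 kcal/mol below that of path 1. Set beside path 2, the barrier in electronic energy above the separated molecules at ωB97M-V/def2-TZVP//B3LYP-D3(BJ)/def2-SVP in the gas phase of path 3 lies 4.5 kcal/mol below that of path 2.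

What do the four saddle points look like? The bond orders are of Wiberg's kind, in the IAO basis and the charges are IAO charges, at B3LYP-D3(BJ)/def2-SVP. The transition state is central in all four paths. C9-C3 has made 53% of its change in bond order at the transition state of path 1, and C5-O4 has made 30% of its change in bond order. At the transition state of path 1, C5-O4 is less advanced than C9-C3. The exo path with the same new bonds has its own figures: C9-C3 has made 49% of its change in bond order at the transition state of path 2, and C5-O4 has made 34% of its change in bond order. The other pair of new bonds appears on the endo path 3, where C5-C3 has made 49% of its change in bond order at the transition state of path 3, and C9-O4 has made 36% of its change in bond order. On the exo path 4, C5-C3 has made 47% of its change in bond order at the transition state of path 4, and C9-O4 has made 36% of its change in bond order.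

The charges at these saddle points come next, path by path. The diene termini and O4 carry -0.13 e on C9 at the transition state of path 1, -0.02 e on C5 and -0.48 e on O4. The same three atoms hold -0.14 e on C9 at the transition state of path 2, 0.00 e on C5 and -0.45 e on O4. Path 3 places -0.17 e on C5 at the transition state of path 3, 0.04 e on C9 and -0.47 e on O4. Path 4 shows -0.17 e on C5 at the transition state of path 4, 0.05 e on C9 and -0.46 e on O4.

The four products can now be set against the starting molecules. In rising order of the reaction energy in electronic energy between the separate, relaxed molecules of the two sides at ωB97M-V/def2-TZVP//B3LYP-D3(BJ)/def2-SVP in the gas phase: path 2, -32.7 kcal/mol; path 3, -30.9 kcal/mol, and path 4, -30.8 kcal/mol, about the same; path 1, -27.6 kcal/mol. Does the reaction energy go along with the barrier here?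

Among the four paths, in three of the five pairs that differ in both, the lower barrier in electronic energy above the separated molecules at ωB97M-V/def2-TZVP//B3LYP-D3(BJ)/def2-SVP in the gas phase goes with the higher reaction energy between the separate, relaxed molecules of the two sides, in the other two with the lower: the two do not go one way together.

A second set of barriers remains. The calculation adds a barrier of 18.1 kcal/mol in electronic energy above the separated molecules at B3LYP-D3(BJ)/def2-SVP in the gas phase on path 2. Beside it stands a barrier of 16.1 kcal/mol in electronic energy above the separated molecules at B3LYP-D3(BJ)/def2-SVP in the gas phase on path 1. Next comes a barrier of 12.5 kcal/mol in electronic energy above the separated molecules at B3LYP-D3(BJ)/def2-SVP in the gas phase on path 3. Then there is a barrier of 13.6 kcal/mol in electronic energy above the separated molecules at B3LYP-D3(BJ)/def2-SVP in the gas phase on path 4.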